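`C[c:7]1[n:6][n:3][cH:10][n:8][n:11]1.CS[C:5]#[C:2]C`

A methyl group sits on C7 of `C[c:7]1[n:6][n:3][cH:10][n:8][n:11]1` and a hydrogen atom on C10, while a methylthio group sits on C5 of `CS[C:5]#[C:2]C` and a methyl group on C2. The product side holds one molecule, `CS[C:5]1=[C:2](C)[C@:7]2(C)[N:6]=[N:3][C@H:10]1[N:8]=[N:11]2`. The step drawn here, read from left to right, is a Diels-Alder reaction of an azine with an alkyne. The azine is a six-membered ring of four nitrogen atoms and two carbon atoms, with N6 beside N3, N8 beside N11, and a carbon between the pairs at each end. On the product side two new bonds stand: C7-C2 forms and C10-C5 forms. No bond of the drawing breaks. The triple bond C2-C5 of the alkyne drops to a double bond. N6-N3 rises to a double bond, and N11-N8 rises to a double bond. C7-N6, C7-N11, N3-C10 and N8-C10 each drop to a single bond. The product is a bicyclic molecule with C7 and C10 as bridgehead atoms, linked by three bridges of two atoms each: C2-C5, N6-N3 and N11-N8. The methyl-bearing C2 is bonded to the methyl-bearing C7, and the methylthio-bearing C5 is bonded to C10, which carries the hydrogen atom. The geometries come from B3LYP-D3(BJ)/def2-SVP and stay the same at both levels; the energies are electronic, in the gas phase; by reaction energy is meant the difference between the separate, relaxed molecules of the two sides. This step's reaction energy reads -28.1 kcal/mol at B3LYP/def2-SVP and -39.1 kcal/mol at B3LYP-D3(BJ)/def2-SVP; that is a shift of -11.0 kcal/mol. Among the 182 steps counted for this class, the same change of level shifts the reaction energy by -8.8 kcal/mol in the median, by -11.0 kcal/mol to -6.9 kcal/mol in eight of ten; among those counted, this step lies at the lower end of that span. For a further step of this class, the estimate of the reaction energy at B3LYP-D3(BJ)/def2-SVP is the value at B3LYP/def2-SVP less 8.8 kcal/mol; 2.2 kcal/mol is the margin, that span's farthest reach from its median; such a margin covers the move from one level to the other and says nothing of the error left at the second. Worked on this step, -28.1 kcal/mol less 8.8 kcal/mol makes -36.9 kcal/mol, where B3LYP-D3(BJ)/def2-SVP gives -39.1 kcal/mol, 2.2 kcal/mol away, inside the margin; without the median shift the two values lie 11.0 kcal/mol apart.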